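Let us put the step on the board: `C(CO)C(CCO)C(CO)(C[OH:3])CO.c1n(C)cc[n+:1]1[C:8](=O)C.C(=O)(C)[O-:6]>>C(O)C(CO)(C(CCO)CCO)C[O:3][C:8](C)=O.C(C)([OH:6])=O.c1n(C)c[n:1]c1`. In kind, the step is an acyl transfer from an acyl imidazolium ion to an alcohol, with a carboxylate taking the proton.

The forecaster thought of a very electrophilic acyl carbon on seeing these structures. It reasoned that the carbon-nitrogen bond would be long and weak in the reactant, since the ring nitrogen could not donate much to the carbonyl. The forecaster pictured a tight ion pair in the gas phase, with the acetate bound to the cationic ring. It argued that part of this electrostatic stabilisation would be lost at the transition state. A barrier should remain, and the forecaster expected it to reflect the reorganisation of the ion pair and the cost of pyramidalising the carbonyl carbon.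

The forecaster judged acetate a weaker base than an alkoxide, so the proton would move only as the oxygen-carbon bond formed. It reasoned that the positive acyl centre would make the attacking hydroxyl group much more acidic. It expected H3 to be substantially transferred at the saddle point, with H3-O6 close to a normal hydroxyl bond. C8-N1 should stretch moderately beyond its reactant length, with C8 pyramidalising.

Now we read the board ourselves. O3 is a hydroxyl oxygen of the substrate, on a methylene group joined to a quaternary carbon, and it carries H3. C8 is the carbonyl carbon of the acetyl methylimidazolium, bonded to the ring nitrogen N1. O6 is an oxygen of the acetate. Across the arrow, O3-C8 forms, H3-O6 forms, C8-N1 breaks and O3-H3 breaks.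

Now the calculation.

Both energies and geometries are those of OrbMol v2, which is a neural network potential. The potential mimics ωB97M-V with def2-TZVPD. A small network taught on related steps at the potential's target DFT level corrected the electronic energies. Barriers are counted from the path's first minimum, as gas-phase electronic energy; in that minimum the molecules form a single complex. The bond orders are Wiberg's, from GFN2-xTB.

What do we find around the proton? On the donor side we write O3-H3 at 0.98 Å at the reactant end and then O3-H3 at 1.29 Å at the saddle. On the acetate side we write H3-O6 at 0.98 Å at the product end of the path and then H3-O6 at 1.14 Å at the saddle. The forecast of 1.15 Å for H3-O6 lay 0.01 Å too long.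

Let us turn to the ring nitrogen, where we note a C8-N1 distance of 1.45 Å at the path's reactant end beside C8-N1 measuring 1.56 Å in the transition structure. The forecast of 1.70 Å for C8-N1 was 0.14 Å too long.

For the bond to the incoming oxygen we write O3-C8 at 1.81 Å in the transition structure beside O3-C8 at 1.36 Å at the product end of the path.

How far has each bond come at the transition state? Around the proton we have a bond order of 0.30 for O3-H3 in the transition state and a bond order of 0.52 for H3-O6. Around the acyl carbon we have a bond order of 0.45 for O3-C8 and a bond order of 0.76 for C8-N1.

That leaves the energies. For the step as a whole we write down a -11.3 kcal/mol reaction energy between the minima at either end, the products lying together as one complex. Beside it goes a barrier that comes to 13.8 kcal/mol. The blind forecast of 10.0 kcal/mol for the barrier lay 3.8 kcal/mol too low. Only one starting arrangement and conformer of the partners was followed. The electronic energies hold no zero-point energy, while a hydrogen moves in this step. Not drawn is a hydrogen bond at all three points, from a hydroxyl hydrogen that stays on its atom to O6. At the end of this path the imidazole has left the carbon; a shallow tetrahedral adduct on the way is not ruled out at the reference level.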